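Which groups sit where, before anything is computed? The molecule `C=C/[CH:6]=[N+:8](/C)[CH2-:5]` carries a vinyl group on C6 and a methyl group on N8, and C5 is a bare methylene end. Two alkynes meet it, `C[C:4]#[C:9]C(F)(F)F` and `CO[C:9]#[C:4]C`. Each has a methyl group on C4. The one change is the group on C9: trifluoromethyl in one member, methoxy in the other. The reaction as drawn for the trifluoromethyl member is `C=C/[CH:6]=[N+:8](/C)[CH2-:5].C[C:4]#[C:9]C(F)(F)F>>C=C[C@H:6]1[N:8](C)[CH2:5][C:4](C)=[C:9]1C(F)(F)F`, and for the methoxy member it is `C=C/[CH:6]=[N+:8](/C)[CH2-:5].CO[C:9]#[C:4]C>>C=C[C@@H:6]1[N:8](C)[CH2:5][C:4](C)=[C:9]1OC`. C6-C9 forms, C5-C4 forms, and a five-membered ring closes. So the changed group stands on an atom that gains a new bond.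

What should that change do? The forecaster reasoned that the molecule bearing C5 and C6 would be the electron donor. It reasoned that the rate would hang on how well the alkyne accepts electrons. The trifluoromethyl group was expected to pull electron density out of the triple bond. The methoxy oxygen was expected to donate a lone pair into the triple bond, and that pairing should be mismatched. The forecaster concluded that the trifluoromethyl member would have the lower barrier, and it guessed how wide the gap would be.

For the energies, unless something else is named, barriers are counted from the separated molecules and given in electronic energy, in the gas phase, at ωB97M-V/def2-TZVP//B3LYP-D3(BJ)/def2-SVP. The blind forecast that the trifluoromethyl member would have the lower barrier holds: the barrier in electronic energy above the separated molecules at ωB97M-V/def2-TZVP//B3LYP-D3(BJ)/def2-SVP in the gas phase for the trifluoromethyl member, -1.5 kcal/mol, is lower than that for the methoxy member, 2.9 kcal/mol. On the size of the separation, the blind forecast of 7.0 kcal/mol for the gap by which the trifluoromethyl member would lie below the other, both barriers taken in electronic energy above the separated molecules at ωB97M-V/def2-TZVP//B3LYP-D3(BJ)/def2-SVP in the gas phase, came out 2.6 kcal/mol too large. Stated from the methoxy side, the barrier in electronic energy above the separated molecules at ωB97M-V/def2-TZVP//B3LYP-D3(BJ)/def2-SVP in the gas phase of the methoxy member lies 4.4 kcal/mol above that of the trifluoromethyl member.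

What has to be known next is the state of the bonds at the saddle point. The bond orders are of Wiberg's kind, in the IAO basis, at B3LYP-D3(BJ)/def2-SVP. Where on the path does that point stand? The transition state is early in both members. The group stands on C9. The bond to ask about next is C6-C9, then C5-C4. The two members are about the same in the mean share of their change in bond order that the two forming bonds have made, the share of its change in bond order that C6-C9 has made and the share of its change in bond order that C5-C4 has made, all at the transition state.

How evenly do the two bonds change within each transition state? The synchronicity at the transition state of the trifluoromethyl member, 0.83, is smaller than that at the transition state of the methoxy member, 0.98. C5-C4 and C6-C9 are about equally far along at the transition state of the methoxy member.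

And where does the step end? The reaction energy in electronic energy between the separate, relaxed molecules of the two sides at ωB97M-V/def2-TZVP//B3LYP-D3(BJ)/def2-SVP in the gas phase for the methoxy member, -89.2 kcal/mol, is lower than that for the trifluoromethyl member, -86.1 kcal/mol.

One check remains on the barriers: the barrier in electronic energy above the separated molecules at B3LYP-D3(BJ)/def2-SVP in the gas phase for the methoxy member, 1.6 kcal/mol, is higher than that for the trifluoromethyl member, -4.1 kcal/mol.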